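Look first at the groups on the reacting atoms in `O[CH:5]=[O:3].C[C:7](O)=[C:4](C)C>>C[C@@:7]1(O)[C@H:5](O)[O:3][C:4]1(C)C`. On the enol side, C7 carries a hydroxyl group and a methyl group, C4 carries two methyl groups, and a double bond joins C7 to C4. On the formic acid side, C5 carries a hydroxyl group and a hydrogen, and a double bond joins C5 to O3. Two new bonds have to be made: C7-C5 forms and C4-O3 forms. C7-C4 drops to a single bond, and C5-O3 drops to a single bond. The product is a four-membered ring with one oxygen in it, and its carbons keep every group they came with.

What should a chemist make of that drawing before any calculation? The forecaster reasoned that the hydroxyl group on C7 would push electron density onto C4, and that C5 would be the electrophilic site of the acid with O3 as its nucleophilic site. It reasoned that joining C7 to C5 and C4 to O3 would pair the mismatched ends, so the barrier should be high. Contact between the hydroxyl groups and the carbonyl oxygen in the complex should soften that barrier somewhat. The forecaster expected C7-C5 to change before C4-O3. It pictured density flowing from the enol into C5, which would leave charge on O3 and cationic character on C4 with its two methyl groups. The hydroxyl groups were thought by the forecaster to cradle the charge on O3. The forecaster argued that a four-centre closure of this kind could not run smoothly in one motion. O3 would then swing onto C4 in a second phase, so the path should run in two stages. The forecaster concluded that so much reorganisation would come before the saddle that the transition state should be late.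

Now for the path itself, with the two new contacts as the things to watch. Energies are given in electronic energy at B3LYP-D3(BJ)/def2-SVP in the gas phase, unless something else is named, and a barrier is counted from the complex of the two partners. For the bonds, the bond orders are of Wiberg's kind, in the IAO basis and the charges are IAO charges.

The place to look at first is the pair of contacts near the top of the climb. In the calculation, 50% into the stretch of the path in which the bonds change, the electronic energy at B3LYP-D3(BJ)/def2-SVP in the gas phase stands at 60.2 kcal/mol above the complex of the two partners; C7-C5 is 1.76 Å long (bond order 0.59), C4-O3 is 2.23 Å long (0.19). The saddle itself is close by: the transition state comes at 51% of the stretch of the path in which the bonds change. The calculation gives this step a 60.2 kcal/mol barrier in electronic energy above the complex of the two partners at B3LYP-D3(BJ)/def2-SVP in the gas phase. Beside it stands a 56.7 kcal/mol barrier in electronic energy above the complex of the two partners at ωB97M-V/def2-TZVP//B3LYP-D3(BJ)/def2-SVP in the gas phase. On the height of the climb, the blind forecast of 40.0 kcal/mol for the barrier in electronic energy above the complex of the two partners at B3LYP-D3(BJ)/def2-SVP in the gas phase lies 20.2 kcal/mol under the calculated value. The blind forecast that the transition state would be late does not hold: judged by how far the bond changes have come, the transition state is central. As for the shape of the path, the forecast that the path would run in two stages does not hold: the path has a single stage.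

What of the sequence of the two new bonds? C7-C5 reaches half of its change at 44% of the stretch of the path in which the bonds change. Its partner comes next: C4-O3 reaches half of its change at 63% of that stretch. At the transition state, C4-O3 is less advanced than C7-C5. The blind forecast that C7-C5 would change before C4-O3 along the path has the numbers leaning in its favour: they put C7-C5 ahead, though not by enough on every measure for a firm call.

The next place to look is the far side of the saddle, at the same two contacts. There, 74% into the stretch of the path in which the bonds change, the electronic energy at B3LYP-D3(BJ)/def2-SVP in the gas phase stands at 47.2 kcal/mol above the complex of the two partners; C7-C5 is 1.58 Å long (bond order 0.88), C4-O3 is 1.98 Å long (0.60). At 74% of that stretch the path is not yet at its end: the energy there lies 33.1 kcal/mol above the minimum at the product end of the path. Last comes a 14.1 kcal/mol reaction energy in electronic energy between the minima at the two ends of the path at B3LYP-D3(BJ)/def2-SVP in the gas phase.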